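`C[C@H:3]([O:6]N)[C@@H:1](N)[CH2:9]O`

Bonds to sort out, C3-C9, C1-O6, C1-C9 and C3-O6, all in this reaction: `C[C@H:3]([O:6]N)[C@@H:1](N)[CH2:9]O>>C[C@@H:3]([CH2:9]O)[C@H:1](N)[O:6]N`. The steps of one class all share one pattern of changing bonds between the same elements; in this step a carbon-carbon bond forms, a carbon-oxygen bond forms, a carbon-carbon bond breaks and a carbon-oxygen bond breaks; the members are steps that start from one molecule, taken from two public data sets and computed anew. In the steps of one class the same bonds change and the same ones share an atom; the members have at most 10 non-hydrogen atoms.

Notes to self on the reactant, `C[C@H:3]([O:6]N)[C@@H:1](N)[CH2:9]O`: an open chain of four carbons, uncharged as drawn. One end of the chain is a methyl group on C3; the other end is C9, a methylene carrying a hydroxyl group. C3 bears that methyl group, one hydrogen and O6, the oxygen of an aminooxy group, which places O6 between C3 and a nitrogen. C1 is bonded to C3 and bears one hydrogen, an amino group and C9. Both C1 and C3 are stereocentres as drawn. Two exchanges make up the step: C1-C9 breaks and C3-C9 forms, while C3-O6 breaks and C1-O6 forms. At the saddle point, C1, C3, C9 and O6 make up a ring of four atoms. New in the product, `C[C@@H:3]([CH2:9]O)[C@H:1](N)[O:6]N`: C3 now bears the hydroxymethyl group next to its methyl group and hydrogen, and C1 now bears the aminooxy group and the amino group on one carbon.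

The two barriers told here count from the minimum at the reactant end of the path; in this class one molecule passes through the saddle point; all at B3LYP-D3(BJ)/def2-SVP in the gas phase, the geometries and harmonic frequencies too. No vibration is ever at rest; what all of them keep at absolute zero is the zero-point energy, and its change enters the barrier. This step has an electronic barrier of 78.0 kcal/mol; with zero-point energy it stands at 73.2 kcal/mol: a correction of -4.8 kcal/mol. Over 92 counted steps of the class: a median correction of -4.3 kcal/mol, -5.2 kcal/mol to -3.1 kcal/mol for four in five; this step's correction lies inside that range. An estimate for a further step of the class: its electronic barrier with 4.3 kcal/mol taken off, give or take 1.2 kcal/mol; at least four counted steps in five bear that out. What the median correction gives here, 73.7 kcal/mol, misses the computed 73.2 kcal/mol by 0.5 kcal/mol: inside the margin. With the geometries unchanged, a better level, ωB97M-V/def2-TZVP, gives this step an electronic barrier of 85.8 kcal/mol.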